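What could the forecaster see? Only the drawn structures, the list of changing bonds, the level and the medium. It saw no energy, no distance, no bond order. I begin from the same place.

The reactant is `C=[CH:9][C:5](C)(N)[CH:3]=[C:2]=O`. C5 bears a methyl group, an amino group, the vinyl carbon C9 and the carbon C3. C3 is doubly bonded to C2, and C2 is doubly bonded to oxygen. The product is `C=[CH:9][C:2](=O)/[CH:3]=[C:5](/C)N`. There C9 is bonded to C2, which keeps its oxygen. I list the changes. C5-C9 breaks. C2-C9 forms. C2-C3 drops to a single bond. C5-C3 rises to a double bond. The reacting atoms C9, C5, C3 and C2 form a ring of four atoms at the transition state. One molecule on each side.

Now the forecaster's reasoning. The forecaster reasoned that the amino group on C5 would stabilise the centre left when C5-C9 loosens. It reasoned that C2 should accept electron density, with the oxygen expected to take up negative charge. The forecaster pictured C9 as a carbanion-like group bridging C5 and C2. It expected one compact transition state with both partial bonds stretched to similar lengths. The forecaster thought that these lengths should be rather long, because it judged the interaction to be largely ionic. It expected the position of the transition state to be central. The forecaster argued that the push-pull pattern should bring the barrier down for a shift of this kind.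

I turn to the calculation, geometry before anything else. The saddle point shows 2.03 Å for C5-C9 and 1.81 Å for C2-C9 at the transition state. On the two distances side by side: C2-C9 at the transition state, 1.81 Å, is shorter than C5-C9, 2.03 Å.

How far has each bond changed? I need a definition here: the charges are IAO charges and the bond orders are of Wiberg's kind, in the IAO basis, at B3LYP-D3(BJ)/def2-SVP on the data set's geometries. The calculation gives C5-C9 with a bond order of 0.43 at the transition state and C2-C9 with a bond order of 0.55. The other two ring bonds come out as C2-C3 with a bond order of 1.53 and C5-C3 with a bond order of 1.02. In shares of the change: C5-C9 has made 57% of its change in bond order, and C2-C9 has made 55% of its change in bond order. As a mean: the two forming and breaking bonds have made 56% of their change in bond order on average.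

The forecaster spoke of charge, so I look at the charges. The calculation gives -0.24 e on C9, 0.35 e on C2 and 0.27 e on C5.

Now the energies. A convention comes in: energies are given in electronic energy at B3LYP-D3/TZVP in the gas phase, unless something else is named, and a barrier is counted from the reactant as the data set optimised it on its own. The saddle point and the energies, at B3LYP-D3/TZVP, come from the RGD1 data set, which assigned the saddle point to this reaction with a trained classifier and reports no path followed from it at a DFT level; ours, on the data set's geometries, are the bond orders and charges, at B3LYP-D3(BJ)/def2-SVP. The data set lists this step in the opposite direction: the side told here as the reactant is the one that it lists as the product, and the barrier told here is counted from the data set's own energies of the saddle point and of that side.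

How high is the climb? The calculation gives a 47.8 kcal/mol barrier in electronic energy at B3LYP-D3/TZVP in the gas phase (above the reactant as the data set optimised it on its own). Between the two sides it gives a -27.9 kcal/mol reaction energy in electronic energy at B3LYP-D3/TZVP in the gas phase (between the molecules of the two sides, each as the data set optimised it on its own). For the way back it gives a reverse barrier of 75.7 kcal/mol in electronic energy at B3LYP-D3/TZVP in the gas phase (above the product as the data set optimised it on its own).

I go through the verdicts one at a time. On the breaking bond: the blind forecast of 2.10 Å for C5-C9 at the transition state was 0.07 Å too long, which counts as a hit. On the forming bond: the forecast of 2.25 Å for C2-C9 was 0.44 Å too long. On the position of the saddle point: the blind forecast that the transition state would be central holds: the saddle point is central. On the barrier: the blind forecast of 27.0 kcal/mol for the barrier in electronic energy at B3LYP-D3/TZVP in the gas phase (above the reactant as the data set optimised it on its own) was 20.8 kcal/mol too low.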